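Question: for the loss of methane from `C[C:9](C)([CH3:1])[O:5][OH:4]`, which bonds change, and how high is the barrier at each of the levels applied to the same set of optimised structures?

Answer. C1-H4 forms, while O4-H4 and C9-C1 break. The labelled reaction is `C[C:9](C)([O:5][OH:4])[CH3:1]>>C[C:9](C)=[O+:5][O-:4].[CH4:1]`. In the reactant `C[C:9](C)([O:5][OH:4])[CH3:1]`, the carbon C9 carries three methyl groups and the oxygen O5; O5 is bonded to O4, and O4 holds the hydrogen H4. The methyl carbon C1 leaves C9 and takes H4 from O4, which gives methane, `[CH4:1]`. What remains is `C[C:9](C)=[O+:5][O-:4]`, in which C9-O5 rises to a double bond, O5 is drawn with a positive formal charge and O4 with a negative one. The O5-O4 link stays in place on both sides of the arrow.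

The saddle point and the minima on both sides were optimised at B3LYP-D3(BJ)/def2-SVP in the gas phase; every other level is a single point on those geometries. Two questions are open. How high is the barrier at the geometry's own level? How far do the other two levels differ from it? As a convention, energies are given in electronic energy at B3LYP-D3(BJ)/def2-SVP in the gas phase, unless something else is named, and a barrier is counted from the minimum at the reactant end of the path.

The barriers come before anything else, and the calculation reports that with the saddle point and the minima on both sides kept as optimised at B3LYP-D3(BJ)/def2-SVP, the barrier in electronic energy above the minimum at the reactant end of the path in the gas phase comes to 64.5 kcal/mol at B3LYP-D3(BJ)/def2-SVP, 64.8 kcal/mol at B3LYP/def2-SVP and 69.6 kcal/mol at ωB97M-V/def2-TZVP.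

Now the energy of the products against the reactant. The geometry's own level gives a reaction energy in electronic energy between the minima at the two ends of the path at B3LYP-D3(BJ)/def2-SVP in the gas phase that comes to 32.8 kcal/mol. The second level yields a reaction energy in electronic energy between the minima at the two ends of the path at B3LYP/def2-SVP//B3LYP-D3(BJ)/def2-SVP in the gas phase that comes to 31.1 kcal/mol. The third level returns a reaction energy in electronic energy between the minima at the two ends of the path at ωB97M-V/def2-TZVP//B3LYP-D3(BJ)/def2-SVP in the gas phase that comes to 37.0 kcal/mol.

The shifts of the barrier remain, taken in the same order of levels. Set against B3LYP-D3(BJ)/def2-SVP, B3LYP/def2-SVP//B3LYP-D3(BJ)/def2-SVP moves the barrier, counted from the minimum at the reactant end of the path, by 0.4 kcal/mol, which counts as about the same, both in electronic energy in the gas phase. Set against B3LYP-D3(BJ)/def2-SVP, ωB97M-V/def2-TZVP//B3LYP-D3(BJ)/def2-SVP raises the barrier, counted from the minimum at the reactant end of the path, by 5.2 kcal/mol, both in electronic energy in the gas phase.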